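In the diene `[CH2:9]=[CH:7][C:6](=[CH2:4])OC(C)=O` an acetoxy group stands on the inner carbon C6, which is double-bonded to the methylene end C4 and joined to C7, and C7 carries the second methylene end, C9. In `[CH2:5]=[C:8](F)C=O` the fluorine and the formyl group both stand on C8, and its partner in the double bond, C5, is a methylene end with hydrogens alone. The step as drawn is `CC(=O)O[C:6]([CH:7]=[CH2:9])=[CH2:4].O=C[C:8](F)=[CH2:5]>>CC(=O)O[C:6]1=[CH:7][CH2:9][CH2:5][C@@:8](F)(C=O)[CH2:4]1`. The step drawn here, read from left to right, is a Diels-Alder reaction. Two bonds form, C9-C5 and C4-C8, and the product `CC(=O)O[C:6]1=[CH:7][CH2:9][CH2:5][C@@:8](F)(C=O)[CH2:4]1` contains a six-membered ring with C8 bearing the fluorine and the formyl group. C6-C4, C9-C7 and C5-C8 drop to a single bond, and C7-C6 rises to a double bond, the one that carries the acetoxy group in the product.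

The saddle point is exo, and at that point the reacting atoms form a ring of six atoms. This saddle point and the minima on both sides were optimised at B3LYP-D3(BJ)/def2-SVP, and every other level named below is a single point on those structures. How high is the barrier at each level, and how far does each number lie from that of the optimisation? What follows is electronic energy at B3LYP-D3(BJ)/def2-SVP in the gas phase, with each barrier counted from the separated molecules, wherever nothing else is named.

The shifts come first. The opening one concerns the basis set alone: with B3LYP-D3(BJ)/def2-SVP as the reference, B3LYP-D3(BJ)/6-31G(d)//B3LYP-D3(BJ)/def2-SVP gives a barrier, counted from the separated molecules, that is 1.1 kcal/mol lower, in electronic energy in the gas phase. The next level stands on that same basis set: with B3LYP-D3(BJ)/def2-SVP as the reference, M06-2X/6-31G(d)//B3LYP-D3(BJ)/def2-SVP gives a barrier, counted from the separated molecules, that is 2.9 kcal/mol higher, in electronic energy in the gas phase. Back on the basis set of the optimisation, with B3LYP-D3(BJ)/def2-SVP as the reference, PBE0-D3(BJ)/def2-SVP//B3LYP-D3(BJ)/def2-SVP gives a barrier, counted from the separated molecules, that is 1.7 kcal/mol lower, in electronic energy in the gas phase. Then comes a level with a basis set of its own: with B3LYP-D3(BJ)/def2-SVP as the reference, ωB97M-V/def2-TZVP//B3LYP-D3(BJ)/def2-SVP gives a barrier, counted from the separated molecules, that is 6.5 kcal/mol higher, in electronic energy in the gas phase. The remaining level closes the series: with B3LYP-D3(BJ)/def2-SVP as the reference, ωB97X-D/def2-SVP//B3LYP-D3(BJ)/def2-SVP gives a barrier, counted from the separated molecules, that is 4.6 kcal/mol higher, in electronic energy in the gas phase.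

What, then, are the barriers themselves? In the same sequence of levels, headed by the level of the optimisation, the barrier in electronic energy above the separated molecules in the gas phase, always with the saddle point and the minima on both sides as optimised at B3LYP-D3(BJ)/def2-SVP, comes to 10.9 kcal/mol at B3LYP-D3(BJ)/def2-SVP, 9.8 kcal/mol at B3LYP-D3(BJ)/6-31G(d), 13.8 kcal/mol at M06-2X/6-31G(d), 9.2 kcal/mol at PBE0-D3(BJ)/def2-SVP, 17.4 kcal/mol at ωB97M-V/def2-TZVP and 15.5 kcal/mol at ωB97X-D/def2-SVP.

What does the whole step amount to, from the two starting molecules to the ring? The level of the optimisation assigns it a reaction energy of -48.5 kcal/mol between the separate, relaxed molecules of the two sides, in electronic energy at B3LYP-D3(BJ)/def2-SVP in the gas phase. The two single points that share a basis set come to a reaction energy of -49.1 kcal/mol between the separate, relaxed molecules of the two sides, in electronic energy at B3LYP-D3(BJ)/6-31G(d)//B3LYP-D3(BJ)/def2-SVP in the gas phase and a reaction energy of -54.8 kcal/mol between the separate, relaxed molecules of the two sides, in electronic energy at M06-2X/6-31G(d)//B3LYP-D3(BJ)/def2-SVP in the gas phase. Next in the sequence stand a reaction energy of -58.3 kcal/mol between the separate, relaxed molecules of the two sides, in electronic energy at PBE0-D3(BJ)/def2-SVP//B3LYP-D3(BJ)/def2-SVP in the gas phase and a reaction energy of -51.6 kcal/mol between the separate, relaxed molecules of the two sides, in electronic energy at ωB97M-V/def2-TZVP//B3LYP-D3(BJ)/def2-SVP in the gas phase. The series closes with a reaction energy of -56.1 kcal/mol between the separate, relaxed molecules of the two sides, in electronic energy at ωB97X-D/def2-SVP//B3LYP-D3(BJ)/def2-SVP in the gas phase.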